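Problem as set: for `C[CH:4]=O.CC(C)(N)[CH:6]=[CH2:1]>>CC(C)(N)[CH2:6][CH2:1][C:4](C)=O`, how high is the barrier, and which of C1-C4 and C6-H4 is further along at the transition state? Give the answer in the following convention. The RGD1 data set reports no path followed from this saddle point at a DFT level; it assigned the saddle point to this reaction with a trained classifier. The saddle point and the energies are the set's: electronic energies at B3LYP-D3/TZVP in the gas phase, each side as the set optimised it, each molecule on its own. Ours, at B3LYP-D3(BJ)/def2-SVP on the set's geometries, are the bond orders (Wiberg, IAO basis) and the IAO charges.

Solution. Reading the structures: the reactants are the aldehyde `C[CH:4]=O` and the alkene `[CH2:1]=[CH:6]C(C)(C)N`, and the product is the single molecule `C[C:4](=O)[CH2:1][CH2:6]C(C)(C)N`. C4 carries H4 and the carbonyl oxygen. C1 is the terminal alkene carbon, and C6 sits next to the quaternary carbon with the two methyl groups and the amino group. Two bonds form, C1-C4 and C6-H4. One breaks, C4-H4. C6-C1 drops to a single bond. The reacting atoms C4, H4, C6 and C1 make a ring of four atoms at the transition state.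

What would one expect without numbers? The forecaster reasoned that a four-centre hydrogen transfer with a closing carbon-carbon bond has poor overlap, so the barrier should be very high. It thought the carbonyl oxygen could bring the barrier down slightly, and it expected no help from the amino group. The forecaster pictured H4 roughly between its two carbons, with C4-H4 expected to be stretched well past normal and C6-H4 expected to be somewhat longer still.

Now the energies. The climb comes out as a 47.5 kcal/mol barrier above the separate reactants. The blind forecast of 58.0 kcal/mol for the barrier was 10.5 kcal/mol too high. For the step overall I note a reaction energy that comes to -30.6 kcal/mol. The way back faces a 78.1 kcal/mol reverse barrier above the product.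

Next, where H4 sits. The optimised saddle point has lengths of 1.67 Å for C6-H4 and 1.73 Å for C1-C4 and 1.22 Å for C4-H4 at the transition state. On the new bond to H4: the forecast of 1.52 Å for C6-H4 was 0.15 Å too short, which counts as a hit. For the bond that breaks, the forecast of 1.42 Å for C4-H4 was 0.20 Å too long.

Finally, how far the two forming bonds have come: C1-C4 has made 68% of its change in bond order, and C6-H4 has made 23% of its change in bond order. The bond order of C6-H4 at the transition state, 0.22, is smaller than that of C1-C4, 0.66.

In short: a barrier of 47.5 kcal/mol above the separate reactants at B3LYP-D3/TZVP; C1-C4 further along than C6-H4 at the transition state.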